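Seen from the structures alone, `O=[N+]([O-])/[CH:3]=[CH:1]/[CH:9]=[CH2:7].C/[CH:8]=[CH:2]/C=O>>C[C@@H:8]1[CH2:7][CH:9]=[CH:1][C@@H:3]([N+](=O)[O-])[C@H:2]1C=O` closes a ring between two molecules. The step drawn here, read from left to right, is a Diels-Alder reaction. Partner A is `[CH2:7]=[CH:9]/[CH:1]=[CH:3]/[N+](=O)[O-]`, which bears C1, C3, C7 and C9, and partner B is `C/[CH:8]=[CH:2]/C=O`, which bears C2 and C8. In the drawing C3 bears the nitro group and C7 is the methylene end of the chain, while C2 bears the formyl group and C8 the methyl group. Two new bonds form, C7-C8 and C3-C2, and a six-membered ring results. C7-C9, C1-C3 and C8-C2 each drop to a single bond, and C9-C1 rises to a double bond. The ring of the product runs through C2, C3, C1, C9, C7 and C8 in that order, and the three groups stay on the carbons that bore them.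

The forecaster reasoned that the nitro group on C3 would drain electron density from the whole of partner A and make it a poor donor of electrons. It reasoned that the aldehyde group on C2 would leave partner B poor in electrons as well. The forecaster concluded that the frontier orbitals would match badly in either direction, and it expected a barrier well above that of a donor-acceptor pairing. The forecaster expected the two new bonds to differ. It reasoned that the empty orbital of partner A would be largest at C7 and, mistakenly, that the filled orbital of partner B would be largest at C8, when in this enal C8 is the electrophilic end and the filled π orbital is larger at C2. The forecaster judged the contact of C7 with C8 to be electronically favoured, on that mistaken premise, and easy to reach, so C7-C8 should be short at the transition state. C3-C2 would join two carbons with an electron-withdrawing group on each. The forecaster thought that these two carbons would repel one another, and it expected C3-C2 to be long at the transition state. The forecaster pictured both new bonds as partly formed and the shift of the double bonds as only begun, and it concluded that the transition state would be central.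

The path studied here is the endo one, with the formyl group as the reference group, and the carbonyl group on C2 is s-cis. The calculation locates a saddle point with a single imaginary frequency of 420i cm-1, and along the path the bonds change in one stage. At the methylene end of the chain the optimised structure has C7-C8 at 2.07 Å at the transition state. The forecast of 2.08 Å for C7-C8 was 0.01 Å too long, which counts as a hit. At the carbon with the nitro group the same structure has C3-C2 at 2.45 Å. The forecast of 2.45 Å for C3-C2 was exactly right, which counts as a hit. In the finished ring these two bonds reach C7-C8 at 1.54 Å at the product end of the path and C3-C2 at 1.54 Å.

How far have the bonds come at the saddle point? The bond orders are of Wiberg's kind, in the IAO basis and the charges are IAO charges, at B3LYP-D3(BJ)/def2-SVP. The structure carries a C7-C8 bond order of 0.47 at the transition state and a C3-C2 bond order of 0.23. Inside partner A it shows a C9-C1 bond order of 1.39, a C7-C9 bond order of 1.42 and a C1-C3 bond order of 1.47. For partner B the value is a C8-C2 bond order of 1.40. The atoms of the new bonds can be read in the same way. At C7 the path opens with a charge of -0.25 e on C7 at the reactant end of the path and arrives at a charge of -0.24 e on C7 at the transition state. At C8 it opens with a charge of -0.05 e on C8 at the reactant end of the path and arrives at a charge of -0.08 e on C8 at the transition state. At C3 it opens with a charge of -0.11 e on C3 at the reactant end of the path and arrives at a charge of -0.09 e on C3 at the transition state. At C2 it opens with a charge of -0.21 e on C2 at the reactant end of the path and arrives at a charge of -0.17 e on C2 at the transition state. C7-C8 makes up 75% of the stretching of the two forming bonds in the imaginary mode, and C3-C2 makes up 25% of the stretching of the two forming bonds in the imaginary mode. At the transition state, C3-C2 is less advanced than C7-C8. C7-C8 stands at 47% of its change in bond order at the transition state, and C3-C2 stands at 24% of its change in bond order. On average the two forming bonds stand at 35% of their change in bond order. The blind forecast that the transition state would be central does not hold: the transition state is early.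

Energy comes next. Unless something else is named, an energy here is an electronic energy at PBE0-D3(BJ)/def2-TZVP on geometries from B3LYP-D3(BJ)/def2-SVP in the gas phase and a barrier is counted from the separated molecules. Closing the ring comes with a reaction energy of -41.8 kcal/mol at PBE0-D3(BJ)/def2-TZVP//B3LYP-D3(BJ)/def2-SVP in the gas phase, in electronic energy, between the separate, relaxed molecules of the two sides. Among the orbitals of the separated molecules, partner B offers the HOMO of partner B at -6.9 eV at B3LYP-D3(BJ)/def2-SVP and partner A offers the LUMO of partner A at -2.9 eV at B3LYP-D3(BJ)/def2-SVP. The gap from the HOMO of partner B to the LUMO of partner A at B3LYP-D3(BJ)/def2-SVP, 4.0 eV, is smaller than the gap from the HOMO of partner A to the LUMO of partner B at B3LYP-D3(BJ)/def2-SVP, 5.8 eV. What does the saddle point cost each partner? On the price of reshaping them, the electronic distortion energy of partner A at B3LYP-D3(BJ)/def2-SVP in the gas phase, 20.8 kcal/mol, is larger than that of partner B, 13.0 kcal/mol. The 20.8 kcal/mol of electronic energy to distort partner A, the 13.0 kcal/mol of electronic energy to distort partner B and the electronic interaction energy of -22.7 kcal/mol between them add up to the barrier of 11.1 kcal/mol in electronic energy above the separated molecules at B3LYP-D3(BJ)/def2-SVP in the gas phase. For the height of the barrier itself, with the saddle point and the minima on both sides kept as optimised at B3LYP-D3(BJ)/def2-SVP, the barrier in electronic energy above the separated molecules in the gas phase comes to 11.1 kcal/mol at B3LYP-D3(BJ)/def2-SVP, 15.0 kcal/mol at M06-2X/6-311+G(d,p), 9.2 kcal/mol at PBE0-D3(BJ)/def2-SVP, 18.2 kcal/mol at ωB97M-V/def2-TZVP and 13.3 kcal/mol at PBE0-D3(BJ)/def2-TZVP. The blind forecast of 24.0 kcal/mol for the barrier in electronic energy above the separated molecules at PBE0-D3(BJ)/def2-TZVP//B3LYP-D3(BJ)/def2-SVP in the gas phase was 10.7 kcal/mol too high.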